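A: Read the two drawings side by side: `CC(C)(C)[C@@H:4]1[CH:3]=[CH:1][CH2:2][N:9]=[N:7]1` and `[CH:1]1=[CH:3][C@@H:4](c2ccoc2)[N:7]=[N:9][CH2:2]1`. Each is a six-membered ring holding N7 and N9 joined by a double bond, with C1 and C3 joined by a double bond as well.

B: Where does the varied group stand?

A: On C4, an atom that loses a bond: tert-butyl in one member, 3-furyl in the other. C4 carries N7 on one side and C3 on the other, and C2 carries N9.

B: Which bonds have to change?

A: C4-N7 breaks and C2-N9 breaks, and dinitrogen leaves. C4-C3 rises to a double bond, C1-C2 rises to a double bond, N7-N9 rises to a triple bond, and C3-C1 drops to a single bond. What remains is a diene that carries the group on C4.

B: What would one look for from the structures alone?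

A: The forecaster reasoned that C4 would flatten as C4-N7 broke. The forecaster thought that a 3-furyl ring would share electron density with the half-formed p orbital there. The forecaster judged that the tert-butyl group would offer no conjugation and would have a roughly neutral net effect. The forecaster expected the 3-furyl member to have the lower barrier, and it guessed a figure for the gap.

B: And the barriers?

A: The level is ωB97M-V/def2-TZVP//B3LYP-D3(BJ)/def2-SVP in the gas phase and the energies are given in electronic energy, unless something else is named; a barrier is counted from the reactant at its lowest located minimum. The blind forecast that the 3-furyl member would have the lower barrier holds: the barrier in electronic energy above the reactant at its lowest located minimum at ωB97M-V/def2-TZVP//B3LYP-D3(BJ)/def2-SVP in the gas phase for the tert-butyl member, 20.7 kcal/mol, is higher than that for the 3-furyl member, 12.9 kcal/mol. On the size, the blind forecast of 3.0 kcal/mol for the gap by which the 3-furyl member would lie below the other, both barriers taken in electronic energy above the reactant at its lowest located minimum at ωB97M-V/def2-TZVP//B3LYP-D3(BJ)/def2-SVP in the gas phase, came out 4.8 kcal/mol too small.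

B: As one figure?

A: The barrier in electronic energy above the reactant at its lowest located minimum at ωB97M-V/def2-TZVP//B3LYP-D3(BJ)/def2-SVP in the gas phase of the tert-butyl member lies 7.8 kcal/mol above that of the 3-furyl member.

B: Now the transition states. The group stands on C4, and the bond to ask about there is C4-N7. How far has it come?

A: The bond orders are of Wiberg's kind, in the IAO basis, at B3LYP-D3(BJ)/def2-SVP. The share of its change in bond order that C4-N7 has made at the transition state of the 3-furyl member, 43%, and that at the transition state of the tert-butyl member, 39%, are about the same.

B: And C2-N9, the other carbon-nitrogen bond that breaks?

A: The share of its change in bond order that C2-N9 has made at the transition state of the tert-butyl member, 49%, is larger than that at the transition state of the 3-furyl member, 30%.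

B: Taking both breaking bonds, where does each transition state stand?

A: The mean share of their change in bond order that the two breaking bonds have made at the transition state of the 3-furyl member, 37%, is smaller than that at the transition state of the tert-butyl member, 44%. For position on the path, the transition state of the 3-furyl member is early, and the transition state of the tert-butyl member is central.

B: How evenly do the two bonds change?

A: The synchronicity at the transition state of the tert-butyl member, 0.89, is larger than that at the transition state of the 3-furyl member, 0.82.

B: Where does the step end, with the diene and dinitrogen apart?

A: The reaction energy in electronic energy between the separate, relaxed molecules of the two sides at ωB97M-V/def2-TZVP//B3LYP-D3(BJ)/def2-SVP in the gas phase for the 3-furyl member, -39.5 kcal/mol, is lower than that for the tert-butyl member, -33.8 kcal/mol.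

B: Does the share of change in C2-N9 go along with the barrier in this pair?

A: In this pair the lower barrier in electronic energy above the reactant at its lowest located minimum at ωB97M-V/def2-TZVP//B3LYP-D3(BJ)/def2-SVP in the gas phase goes with the smaller share of its change in bond order that C2-N9 has made at the transition state.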